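Take a look at the two molecules on the board, and start with what sits on each reacting atom. In the first partner, `[CH2:3]=[N+:4]=[N-:8]`, you see a chain of three heavy atoms. C3 at one end carries two hydrogens, N4 in the middle bears the formal positive charge, and N8 at the other end bears the formal negative charge. What about the second partner? In `Clc1ccc(C[C:2]#[CH:7])cc1` you find a triple bond between C2 and C7. C7 is the terminal carbon and carries one hydrogen. C2 carries a methylene group, and that methylene group leads on to a benzene ring with a chlorine atom at the opposite position. So one alkyne carbon bears a hydrogen, and the other bears a carbon substituent.

Now put the two partners side by side: `[CH2:3]=[N+:4]=[N-:8].Clc1ccc(C[C:2]#[CH:7])cc1>>Clc1ccc(C[C:2]2=[CH:7][CH2:3][N:4]=[N:8]2)cc1`. As drawn, from left to right, this step is a 1,3-dipolar cycloaddition of a diazo compound to an alkyne.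

What has to happen, going by the drawing? Two bonds form, C3-C7 and N8-C2. Count the atoms of the new ring in the drawn product and you arrive at five. C3-N4 drops to a single bond, and the triple bond C7-C2 ends up as a double bond. In the product as drawn, N4 and N8 carry no formal charge, and the methylene group with its chlorinated ring stays attached to C2.

You need two conventions for what comes next. The level is B3LYP-D3(BJ)/def2-SVP in the gas phase, the energies are given in electronic energy and a barrier is counted from the complex of the two partners, unless something else is named. Also, by bond order is meant the Wiberg bond order in the IAO basis.

Now keep your eye on C3 and C7, and on N8 and C2. Where does the transition state lie? 30% of the stretch of the path in which the bonds change lies before the transition state. Look at C3-C7 and N8-C2 there: at 30% of the stretch of the path in which the bonds change, the electronic energy at B3LYP-D3(BJ)/def2-SVP in the gas phase is 18.9 kcal/mol above the complex of the two partners, with C3-C7 at 2.22 Å (bond order 0.32), N8-C2 at 2.38 Å (0.23).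

How high is the barrier, then? The calculation gives a barrier of 18.9 kcal/mol in electronic energy above the complex of the two partners at B3LYP-D3(BJ)/def2-SVP in the gas phase. Right beside it stands a barrier of 21.1 kcal/mol in electronic energy above the complex of the two partners at ωB97M-V/def2-TZVP//B3LYP-D3(BJ)/def2-SVP in the gas phase.

Is this transition state early or late? Early or late is judged here by the bond orders: on average the two forming bonds have come 26% of their way at the transition state (early under 40%, late over 60%), which makes it early; the place on the way, in per cent of the stretch, is a second measure. The path has a single stage.

Now go on along the path and look at C3-C7 and N8-C2 once more: at 75% of the stretch of the path in which the bonds change, the electronic energy at B3LYP-D3(BJ)/def2-SVP in the gas phase is 17.2 kcal/mol below the complex of the two partners, with C3-C7 at 1.61 Å (bond order 0.94), N8-C2 at 1.92 Å (0.74).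

Mind you, at 75% of that stretch the path is not yet at its end: the energy there lies 33.5 kcal/mol above the minimum at the product end of the path. The step has a reaction energy that comes to -50.7 kcal/mol in electronic energy between the minima at the two ends of the path at B3LYP-D3(BJ)/def2-SVP in the gas phase.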